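What a forecaster could see here were the drawn structures, the bonds that change, the level and the medium; no number of the calculation was in view. The step as drawn is `CC[C:8]#[N+:9][CH2-:2].C[C:7]#[C:5]c1ccc(Cl)cc1>>CC[C:8]1=[N:9][CH2:2][C:7](C)=[C:5]1c1ccc(Cl)cc1`. As drawn, from left to right, this step is a 1,3-dipolar cycloaddition of a nitrile ylide to an alkyne. Partner A is `[CH2-:2][N+:9]#[C:8]CC`, which bears C2, C8 and N9, and partner B is `C[C:7]#[C:5]c1ccc(Cl)cc1`, which bears C5 and C7. In partner A, C8 carries an ethyl group and a triple bond to N9, and N9, with its formal positive charge, is joined to C2, a methylene end with a formal negative charge. In partner B, C5 and C7 share a triple bond; C5 carries a chlorophenyl ring and C7 carries a methyl group. Two bonds form in the step, C8-C5 and C2-C7, and both C5-C7 and C8-N9 are drawn triple on the left and double on the right. The drawn product holds a five-membered ring with one nitrogen atom.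

The forecaster reasoned that C2 would be the nucleophilic end of the dipole and that C8 would be its electrophilic end, which is probably mistaken, as the nucleophilic end of such a nitrile ylide is usually the nitrile carbon, here C8. It reasoned that a nucleophile should prefer to attack C7, because negative charge left on C5 could spread into the aryl ring. From this the forecaster expected C2-C7 to be clearly shorter than C8-C5 at the transition state. The forecaster judged that a reactive dipole and a strongly exothermic addition should mean an early transition state with long forming bonds. The forecaster assumed that the electronic barrier of so reactive a dipole would be low. It reasoned that the loss of translational and rotational entropy on bringing two molecules together would add a clear free energy cost. The forecaster concluded that these two terms would combine into its estimate of the free energy barrier.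

The calculation begins with the separated partners and their frontier orbitals. Partner A has the HOMO of partner A at -5.3 eV at B3LYP-D3(BJ)/def2-SVP and the LUMO of partner A at -0.1 eV at B3LYP-D3(BJ)/def2-SVP. Partner B has the HOMO of partner B at -6.2 eV at B3LYP-D3(BJ)/def2-SVP and the LUMO of partner B at -1.1 eV at B3LYP-D3(BJ)/def2-SVP. Across the two possible pairings, the gap from the HOMO of partner B to the LUMO of partner A at B3LYP-D3(BJ)/def2-SVP, 6.1 eV, is larger than the gap from the HOMO of partner A to the LUMO of partner B at B3LYP-D3(BJ)/def2-SVP, 4.2 eV.

The height of the saddle point is the next question. The level is B3LYP-D3(BJ)/def2-TZVP//B3LYP-D3(BJ)/def2-SVP in the gas phase and the energies are given in free energy (low modes after Grimme, 1 M), unless something else is named; a barrier is counted from the separated molecules. With the saddle point and the minima on both sides kept as optimised at B3LYP-D3(BJ)/def2-SVP, the barrier in free energy (low modes after Grimme, 1 M) above the separated molecules in the gas phase comes to 18.3 kcal/mol at B3LYP-D3(BJ)/def2-SVP, 16.7 kcal/mol at B3LYP-D3(BJ)/6-31G(d), 21.1 kcal/mol at ωB97X-D/6-311+G(d,p), 22.4 kcal/mol at ωB97X-D/def2-TZVP and 20.0 kcal/mol at B3LYP-D3(BJ)/def2-TZVP. The blind forecast of 20.0 kcal/mol for the barrier in free energy (low modes after Grimme, 1 M) above the separated molecules at B3LYP-D3(BJ)/def2-TZVP//B3LYP-D3(BJ)/def2-SVP in the gas phase is exactly the calculated value and counts as a hit. The whole step comes with a reaction energy of -65.9 kcal/mol in free energy (low modes after Grimme, 1 M) between the separate, relaxed molecules of the two sides at B3LYP-D3(BJ)/def2-TZVP//B3LYP-D3(BJ)/def2-SVP in the gas phase. Two continuum treatments of the surroundings were applied as well. Going from the gas phase to the SMD (solvation model based on density) continuum model of acetonitrile at B3LYP-D3(BJ)/def2-SVP, in electronic energy, raises the barrier, counted from the separated molecules, by 2.5 kcal/mol. For the second treatment, going from the gas phase to the SMD (solvation model based on density) continuum model of toluene at B3LYP-D3(BJ)/def2-SVP, in electronic energy, raises the barrier, counted from the separated molecules, by 2.2 kcal/mol.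

The geometry of the saddle point comes next. The optimised structure has C8-C5 measuring 2.47 Å at the transition state. The forecast of 2.65 Å for C8-C5 is 0.18 Å longer than the calculated value. The other forming bond appears in the same structure as C2-C7 measuring 2.47 Å. The forecast of 2.25 Å for C2-C7 is 0.22 Å shorter than the calculated value. Set side by side, C8-C5 at the transition state, 2.47 Å, and C2-C7, 2.47 Å, are about the same. The forecast that C2-C7 would be clearly shorter than C8-C5 does not hold. The far end of the path has C8-C5 measuring 1.49 Å at the product end of the path and C2-C7 measuring 1.51 Å.

How far have the bonds come at the saddle point? By bond order is meant the Wiberg bond order in the IAO basis, by charge the IAO charge, at B3LYP-D3(BJ)/def2-SVP. For the two new bonds, the bond order of C8-C5 at the transition state, 0.16, is smaller than that of C2-C7, 0.22. The two bonds already present in the partners show a bond order of 2.53 for C5-C7 at the transition state and a bond order of 1.41 for C2-N9.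

Charge is the other quantity to follow. Between the two molecules, partner A has given up 0.15 e of charge at the transition state, and partner B has taken up 0.15 e of charge at the transition state. The two carbon ends of partner A carry -0.05 e on C8 at the reactant end of the path and -0.32 e on C2. The same atoms carry 0.08 e on C8 at the transition state and -0.28 e on C2.

There remains the course of the step and the position of the saddle point on it. In the computed profile, along the path the bonds change in one stage. Counted against the product, C8-C5 stands at 16% of its change in bond order at the transition state, and C2-C7 stands at 21% of its change in bond order. Put as one figure, the two forming bonds have made 18% of their change in bond order on average. The blind forecast that the transition state would be early holds: the transition state is early. For steps of this kind the more reliable ωB97M-V/def2-TZVP puts the reaction energy about 9 kcal/mol lower than B3LYP-D3(BJ)/def2-TZVP does, which would make it about -75 kcal/mol in free energy for this step.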